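Take a look at the reaction as drawn: `C1CC1[N+:9](=[CH2:6])[O-:5].COC[N:1]=[CH2:8]>>COC[N:1]1[O:5][N:9](C2CC2)[CH2:6][CH2:8]1`. What sits on the reacting atoms? In the left partner, N9 carries a formal positive charge, a cyclopropyl ring, the oxygen O5 with its formal negative charge, and the methylene end C6. In the other partner, N1 carries a methoxymethyl group and is double-bonded to C8, which is a methylene end. What has to change? C6-C8 forms and O5-N1 forms, so a ring closes through N1, O5, N9, C6 and C8. C6-N9 drops to a single bond, and so does C8-N1.

The step drawn here, read from left to right, is a 1,3-dipolar cycloaddition of a nitrone to an imine. This way round is computed here as a rival to the other one; whether partners of these two kinds take it in an experiment is not said here.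

The saddle point computed here is endo, with the methoxymethyl group on N1 pointing to the side of N9, the dipole's middle atom. Three questions are open. How high is this saddle point? From where do you count it? And how far does the number move when you change the method?

The level is ωB97M-V/def2-TZVP//B3LYP-D3(BJ)/def2-SVP in the gas phase and the energies are given in electronic energy, unless something else is named; a barrier is counted from the separated molecules. So how high is it? The calculation finds a barrier in electronic energy above the separated molecules at ωB97M-V/def2-TZVP//B3LYP-D3(BJ)/def2-SVP in the gas phase that comes to 25.2 kcal/mol.

Now for the starting point. You have two candidates: the separated molecules, and the complex that the two partners form. The same saddle point also carries a barrier in electronic energy above the complex of the two partners at ωB97M-V/def2-TZVP//B3LYP-D3(BJ)/def2-SVP in the gas phase that comes to 29.3 kcal/mol. How far apart do the two zeros lie? Counted from the complex of the two partners the barrier in electronic energy at B3LYP-D3(BJ)/def2-SVP in the gas phase is 6.4 kcal/mol higher than counted from the separated molecules. One caution: in a basis of this size each partner borrows the other's basis functions once the two are close, which lowers the complex and the transition state by a few kcal/mol against the separated molecules (basis-set superposition).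

Now keep the structures as they are and change the method. What do you get? With the saddle point and the minima on both sides kept as optimised at B3LYP-D3(BJ)/def2-SVP, the barrier in electronic energy above the separated molecules in the gas phase comes to 18.1 kcal/mol at B3LYP-D3(BJ)/def2-SVP, 17.5 kcal/mol at B3LYP-D3(BJ)/6-31G(d), 16.5 kcal/mol at PBE0-D3(BJ)/def2-SVP, 23.4 kcal/mol at ωB97X-D/6-311+G(d,p) and 25.2 kcal/mol at ωB97M-V/def2-TZVP.

Measure each of these against the method that produced the geometries. Start with a change of basis set: in electronic energy in the gas phase, the change from B3LYP-D3(BJ)/def2-SVP to B3LYP-D3(BJ)/6-31G(d)//B3LYP-D3(BJ)/def2-SVP moves the barrier, counted from the separated molecules, by 0.6 kcal/mol, which counts as about the same. Next, change the functional on the same basis set: in electronic energy in the gas phase, the change from B3LYP-D3(BJ)/def2-SVP to PBE0-D3(BJ)/def2-SVP//B3LYP-D3(BJ)/def2-SVP lowers the barrier, counted from the separated molecules, by 1.6 kcal/mol. Then change both: in electronic energy in the gas phase, the change from B3LYP-D3(BJ)/def2-SVP to ωB97X-D/6-311+G(d,p)//B3LYP-D3(BJ)/def2-SVP raises the barrier, counted from the separated molecules, by 5.3 kcal/mol.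

Where does the step lead? The path ends with a 10.6 kcal/mol reaction energy in electronic energy between the minima at the two ends of the path at B3LYP-D3(BJ)/def2-SVP in the gas phase. It also carries a 6.0 kcal/mol reaction energy in electronic energy between the minima at the two ends of the path at ωB97M-V/def2-TZVP//B3LYP-D3(BJ)/def2-SVP in the gas phase.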